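`O=C1CC[N+:3](=[CH2:6])[N-:2]1.C[CH:9]=[CH2:4]>>C[C@@H:9]1[CH2:6][N:3]2CCC(=O)[N:2]2[CH2:4]1`

`O=C1CC[N+:3](=[CH2:6])[N-:2]1.C=CC[CH:9]=[CH2:4]>>C=CC[C@H:9]1[CH2:6][N:3]2CCC(=O)[N:2]2[CH2:4]1`

Each of the two reactions drawn here, read from left to right, is a 1,3-dipolar cycloaddition of an azomethine imine to an alkene.

Same in both, the methyl member and the allyl member: the dipole. It is a five-membered ring made of a carbonyl carbon, two methylene groups and two adjacent nitrogens. N3 carries the formal plus charge and a double bond out to the exocyclic methylene carbon C6. N2 carries the formal minus charge and is bonded to the carbonyl carbon. Also the same: the reacting alkene unit, a terminal methylene carbon C4 doubly bonded to C9. In both reactions C6-C9 forms and N2-C4 forms, and no bond breaks outright. C6-N3 drops to a single bond, and C9-C4 drops to a single bond.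

The one change is the group on C9: a methyl group in the methyl member, whose alkene is propene, and an allyl group in the allyl member, whose alkene is penta-1,4-diene. This group sits directly on an atom that takes a new bond. The allyl group's own double bond stays as drawn. Each product is a neutral bicycle of two five-membered rings sharing the nitrogen-nitrogen bond. The carbonyl group stays in the original ring, and C9 is now a stereocentre carrying the group.

At 1.0 kcal/mol or less a gap counts as too close to call; the zero of both barriers is the separated molecules; both kinds of energy rest on the geometries computed at B3LYP-D3(BJ)/def2-SVP, and the harmonic frequencies are computed there too; the barriers are given at B3LYP-D3(BJ)/def2-SVP, in the gas phase, all of them; for the free energies every molecule counts as an ideal gas at 1 atm and 298.15 K; two freely moving molecules have become one body at the saddle point, which trades translation and rotation for vibration, and the free energy counts this trade where the electronic energy does not.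

The barriers in electronic energy are 7.9 kcal/mol for the methyl member and 6.2 kcal/mol for the allyl member; between the two lies a gap of 1.7 kcal/mol, the allyl member being the lower.

In free energy the barrier is 22.9 kcal/mol for the methyl member and 21.4 kcal/mol for the allyl member; the allyl member's is the lower by 1.5 kcal/mol.

From electronic energy to free energy the methyl member's barrier moves by +15.0 kcal/mol and the allyl member's by +15.2 kcal/mol; the gap, the allyl member's barrier less the methyl member's, goes from -1.7 kcal/mol to -1.5 kcal/mol: a move of 0.2 kcal/mol.

Among 105 counted pairs that 134 reactions of the class form, the median size of a barrier's move is 15.2 kcal/mol, that of a gap's move 0.5 kcal/mol; 1.0 kcal/mol or less is the move of eight gaps in ten; taken over the 79 pairs whose gap is called in electronic energy: the same order in free energy in 72, the other order in none, too close to call in 7; this pair is one of those counted.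

If a further pair of this class is in question, the gap in free energy is estimated as the gap in electronic energy, plus or minus 1.0 kcal/mol in eight cases of ten; against a gap's 0.5 kcal/mol, a barrier's own median move is 15.2 kcal/mol: twice as much or more; how true the harmonic treatment is lies outside these numbers.

Worked on this pair: a move of 0.2 kcal/mol, within the allowance of 1.0 kcal/mol; the order of the two holds, with the allyl member the lower in electronic energy as in free energy.

How often such an estimate holds was counted on some computed cases of the class; for further cases it may hold less often.

The members are compared by their endo transition states, and the exo ones are left out.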